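The bonds to be made and broken in `C[CH:7]=[C:8]=O.C[CH:5]=[C:2]=O>>C[C@@H:7]1[C:8](=O)[C@H:5](C)[C:2]1=O` are named by its atom labels. As drawn, from left to right, this step is a [2+2] cycloaddition of two ketenes to a cyclobutane-1,3-dione. The two bonds that form are C7-C2 and C8-C5, and each joins a carbon atom of one molecule to a carbon atom of the other. C7-C8 drops to a single bond, and C5-C2 drops to a single bond. Each of these two links remains in the drawn product, and neither counts as a bond that breaks. The two reactants are one and the same compound, `CC=C=O`, a ketene that carries a methyl group; the labels in `C[CH:7]=[C:8]=O` and `C[CH:5]=[C:2]=O` tell the two molecules apart. In one molecule, C7 bears the methyl group and one hydrogen atom and is double-bonded to C8, while C8 has a double bond to oxygen and carries no further group. The other molecule has the same arrangement: C5 bears the methyl group and one hydrogen atom and is double-bonded to C2, and C2 has a double bond to oxygen. Each new bond therefore links a methyl-bearing carbon atom of one ketene to the oxygen-bearing carbon atom of the other. All atoms in the drawn structures are formally neutral. What is new in `C[C@H:7]1[C:2](=O)[C@@H:5](C)[C:8]1=O` is a four-membered ring of carbon atoms, in which C7 and C5 stand opposite each other as stereocentres, each bearing a methyl group and a hydrogen atom, with C8 and C2 between them as ketone carbons. Both barriers are electronic energies in the gas phase, counted from the separated molecules, on geometries from B3LYP-D3(BJ)/def2-SVP. This step's barrier reads 16.5 kcal/mol at B3LYP/def2-SVP and 11.3 kcal/mol at B3LYP-D3(BJ)/def2-SVP, a move by -5.2 kcal/mol. The class's own record, 99 steps computed alike: a median move of -6.1 kcal/mol, eight of ten from -8.0 kcal/mol to -4.8 kcal/mol: this step lies inside that span. For a next step of this class computed alike: add the class's median to the barrier at B3LYP/def2-SVP and allow for 1.9 kcal/mol: so near the sum came to the barrier at B3LYP-D3(BJ)/def2-SVP in eight of ten or more of these steps. For this step the sum is 10.4 kcal/mol and the barrier at B3LYP-D3(BJ)/def2-SVP 11.3 kcal/mol: 0.9 kcal/mol apart, within the allowance.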